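`O=C1CC[N+:8](=[CH2:9])[N-:4]1.C[CH:6]=[CH2:5]>>C[C@@H:6]1[N:4]2C(=O)CC[N:8]2[CH2:9][CH2:5]1`

`O=C1CC[N+:8](=[CH2:9])[N-:4]1.C[Se][CH:6]=[CH2:5]>>C[Se][C@H:6]1[N:4]2C(=O)CC[N:8]2[CH2:9][CH2:5]1`

One class holds both reactions shown: taken from left to right as drawn, either one is a 1,3-dipolar cycloaddition of an azomethine imine to an alkene.

Both left-hand sides hold the same azomethine imine: a five-membered ring of a carbonyl carbon, two methylene carbons and two adjacent nitrogen atoms. In it, N8 bears the formal positive charge and a double bond to the exocyclic methylene carbon C9, while N4 bears the formal negative charge and is bonded to the carbonyl carbon. Its partner in each reaction is a monosubstituted alkene, with the terminal carbon C5 double-bonded to C6. Each right-hand side is a single bicyclic molecule without formal charges, two five-membered rings that share the nitrogen-nitrogen bond. Two bonds are new on that side: C9-C5 forms and N4-C6 forms. C9-N8 drops to a single bond, and C5-C6 drops to a single bond, so the two double bonds of the left-hand side are gone. The new ring runs through N4, C6, C5, C9 and N8. The one group changed is the substituent on C6: a methyl group in the methyl member, and a methylseleno group, attached through selenium, in the methylseleno member. On both sides this group sits directly on C6, an atom whose bonds change.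

What is compared throughout is the electronic reaction energy in the gas phase; the structures of reactants and products were optimised once, at B3LYP-D3(BJ)/def2-SVP, and both levels use them; lower means more negative or less positive, and a lower member is named only where the two differ by more than 1.0 kcal/mol; right-hand side less left-hand side, taken between the separate, relaxed molecules of the two sides: that is either member's reaction energy.

At M06-2X/def2-TZVP the reaction energy of the methyl member is -43.9 kcal/mol and that of the methylseleno member -42.5 kcal/mol: a difference of 1.4 kcal/mol, and the methyl member lies lower.

Taken at ωB97M-V/def2-TZVP, the reaction energy is -46.7 kcal/mol in the methyl member's case and -46.0 kcal/mol in the methylseleno member's: too close to call, the difference being 0.7 kcal/mol.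

Run the methylseleno member's reaction forwards and the methyl member's backwards, on paper: the energy of that exchange is the methylseleno member's reaction energy less the methyl member's.

Between M06-2X/def2-TZVP and ωB97M-V/def2-TZVP the shifts in reaction energy are -2.8 kcal/mol for the methyl member, -3.5 kcal/mol for the methylseleno member; the difference reads +1.4 kcal/mol at M06-2X/def2-TZVP and +0.7 kcal/mol at ωB97M-V/def2-TZVP and so changes by 0.7 kcal/mol.

For this class the count runs over 288 pairs, which draw on 303 reactions: 0.2 kcal/mol is the median size of a difference's change, 2.9 kcal/mol that of a reaction energy's shift; in eight pairs out of ten the change is 0.5 kcal/mol or less; a lower member can be named at M06-2X/def2-TZVP in 196 pairs: at ωB97M-V/def2-TZVP the same member is lower in 187, the other in none, and the call is too close in 9; this pair was itself counted for the class.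

Looking ahead to the next pair of this class, the difference at M06-2X/def2-TZVP is kept as the estimate at ωB97M-V/def2-TZVP, with 0.5 kcal/mol either way covering eight cases out of ten; in 187 of the 196 ranked pairs the lower member stays the same; one reaction energy alone shifts by 2.9 kcal/mol in the median, at least double the 0.2 kcal/mol of a difference; the accuracy of either level is not what these counts test.

The rule, applied to this pair, misses by 0.7 kcal/mol, outside the 0.5 kcal/mol allowed; the ranking that can be given at M06-2X/def2-TZVP, with the methyl member lower, is too close to call at ωB97M-V/def2-TZVP.

How often such an estimate holds was counted on some computed cases of the class; for further cases it may hold less often.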